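Here is the reaction, and your job is to name the bonds it has to make and break, atom label by atom label: `[CH2:5]=[S+:6][O-:1].C[C:2](C)=[CH:8]c1ncco1>>C[C:2]1(C)[O:1][S:6][CH2:5][C@@H:8]1c1ncco1`. As drawn, from left to right, this step is a 1,3-dipolar cycloaddition of a sulfine (a thiocarbonyl oxide) to an alkene. Which bonds are new on the product side? Two: C5-C8 and O1-C2. Which are gone? As drawn, no pair of atoms loses its link entirely. C5-S6 drops to a single bond, and C8-C2 drops to a single bond. What are you looking at on the left? One molecule, `[CH2:5]=[S+:6][O-:1]`, is a chain of three atoms: the methylene carbon C5, then S6 with a formal positive charge, then O1 with a formal negative charge. The other, `C[C:2](C)=[CH:8]c1ncco1`, has two methyl groups on C2, and its C8 carries one hydrogen and an oxazole ring, attached through the ring carbon that lies between the nitrogen and the oxygen. And on the right? You have one molecule, `C[C:2]1(C)[O:1][S:6][CH2:5][C@@H:8]1c1ncco1`, with a ring of five atoms in the order O1, C2, C8, C5, S6. S6 and O1 carry no formal charge there. C2 holds O1, C8 and the two methyl groups. C8 holds C5, C2, its hydrogen and the oxazole ring, and it is a stereocentre, drawn with one configuration. Only the level of the energy changes: the geometries are those of B3LYP-D3(BJ)/def2-SVP; each reaction energy is taken between the separate, relaxed molecules of the two sides; the energies are electronic, in the gas phase. At B3LYP/def2-SVP this step's reaction energy is -34.2 kcal/mol; at B3LYP-D3(BJ)/def2-SVP it is -42.8 kcal/mol: a shift of -8.6 kcal/mol. For this class (512 counted steps), the shift has its median at -9.6 kcal/mol; -11.6 kcal/mol to -7.4 kcal/mol holds eight of ten; this step, one of those counted, lies inside that span. For a further step in this class, the reaction energy at B3LYP-D3(BJ)/def2-SVP is estimated as the one at B3LYP/def2-SVP less 9.6 kcal/mol, allowing 2.2 kcal/mol, as far as that span reaches from the median; what the margin covers is the shift's spread among the counted steps, not the error of either level. Worked on this step, -34.2 kcal/mol less 9.6 kcal/mol makes -43.8 kcal/mol, against -42.8 kcal/mol at B3LYP-D3(BJ)/def2-SVP, 1.0 kcal/mol away, inside the margin. A basis as small as def2-SVP describes oxidised sulfur poorly. B3LYP-D3(BJ)/def2-SVP puts this step's reaction energy too low: on the same geometries ωB97M-V/def2-TZVP gives -36.3 kcal/mol.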